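Take `C/[CH:7]=[N+:8](/C)[O-:2]` and `c1coc([C:3]#[CH:1])n1`: the same two starting structures feed both paths, and all that differs is which alkyne carbon ends up on which atom. Read the drawing like any other bench sketch. O2 carries the negative charge and N8 the positive one, C7 is double-bonded to N8, and both C7 and N8 carry a methyl group. On the other molecule, C3 is the alkyne carbon that holds the five-membered ring with its oxygen and nitrogen, and C1 is the alkyne end that holds a hydrogen.

One way of joining them puts the substituted carbon on oxygen: `C/[CH:7]=[N+:8](/C)[O-:2].c1coc([C:3]#[CH:1])n1>>C[C@H:7]1[N:8](C)[O:2][C:3](c2ncco2)=[CH:1]1`. On this path C7-C1 and O2-C3 form, and the product is `C[C@@H]1C=C(c2ncco2)ON1C`. The other way puts the substituted carbon on carbon: `C/[CH:7]=[N+:8](/C)[O-:2].c1coc([C:3]#[CH:1])n1>>C[C@H:7]1[N:8](C)[O:2][CH:1]=[C:3]1c1ncco1`. Here C7-C3 and O2-C1 form, and the product is `C[C@@H:7]1[C:3](c2ncco2)=[CH:1][O:2][N:8]1C`. The two products are isomers, and anyone making this ring has to tell them apart. Both hold a five-membered ring of C7, N8, O2, C3 and C1. In both, C7-N8 drops to a single bond, and the alkyne bond between C1 and C3 drops to a double bond.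

That leaves open questions. How far has each new bond come at the transition state? Which pairing has the smaller barrier, and by how much? Do C1 and C3 carry charge differently on the two paths?

At each transition state the reacting atoms form a ring of five atoms. To follow the bonds into that ring, note that charges are IAO charges and bond orders are Wiberg bond orders in the IAO basis, at B3LYP-D3(BJ)/def2-SVP. Start with the pair C7-C1 and O2-C3. C7-C1 has made 39% of its change in bond order at the transition state of the substituted carbon at oxygen path, and O2-C3 has made 22% of its change in bond order. Now the pair C7-C3 and O2-C1. C7-C3 has made 29% of its change in bond order at the transition state of the substituted carbon at carbon path, and O2-C1 has made 30% of its change in bond order.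

Next comes the height of each path. Here, unless the sentence names something else, read every energy as electronic energy at ωB97M-V/def2-TZVP on geometries from B3LYP-D3(BJ)/def2-SVP in the gas phase and every barrier as measured from the separated molecules. Going from the substituted carbon at oxygen path to the substituted carbon at carbon path lowers the barrier in electronic energy above the separated molecules at ωB97M-V/def2-TZVP//B3LYP-D3(BJ)/def2-SVP in the gas phase by 4.5 kcal/mol, from 13.1 kcal/mol to 8.6 kcal/mol. On these barriers, the substituted carbon at carbon path is favoured over the substituted carbon at oxygen path, of the paths computed.

What sets the two transition states apart? Begin with their place along the path: the transition state is early in both paths. How evenly do the two new bonds of each path grow? At the transition state of the substituted carbon at oxygen path, O2-C3 is less advanced than C7-C1, while at the transition state of the substituted carbon at carbon path, O2-C1 and C7-C3 are about equally far along.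

What about charge? The two paths are about the same in the charge on C7 and the charge on O2, all at the transition state. The alkyne carbons are the next place to look. The calculation finds -0.22 e on C1 at the transition state of the substituted carbon at oxygen path and -0.02 e on C3. The other pairing carries -0.14 e on C3 at the transition state of the substituted carbon at carbon path and -0.12 e on C1.

And the two products? The reaction energy in electronic energy between the separate, relaxed molecules of the two sides at ωB97M-V/def2-TZVP//B3LYP-D3(BJ)/def2-SVP in the gas phase on the substituted carbon at carbon path, -55.4 kcal/mol, is lower than that on the substituted carbon at oxygen path, -51.0 kcal/mol.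

For the method behind the geometries, the barrier in electronic energy above the separated molecules at B3LYP-D3(BJ)/def2-SVP in the gas phase on the substituted carbon at oxygen path, 7.2 kcal/mol, is higher than that on the substituted carbon at carbon path, 3.7 kcal/mol.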